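Let us start with what stands on the reacting atoms. In the dipole `CC(=O)[N-:3][N+:5](C)=[CH2:4]`, C4 is a bare methylene end, double-bonded to N5, which carries a methyl group and the formal positive charge. N3 carries the formal negative charge and an acetyl group. In the alkene `C1CC1[CH:8]=[CH2:9]`, C9 is the methylene end and C8 bears the cyclopropyl ring. Two new bonds are drawn: C4-C8 forms and N3-C9 forms, so a ring closes, and we arrive at `CC(=O)[N:3]1[N:5](C)[CH2:4][C@@H:8](C2CC2)[CH2:9]1`. The shape of the transition state is exo.

How high would one place the climb from the structures alone? The forecaster reasoned that an acyl group on nitrogen should make the dipole fairly robust. It reasoned that a simple alkyl-substituted alkene would not be a strongly activated partner, so the barrier should come out middling. For the reaction energy, the forecaster argued that two pi bonds would be traded for two sigma bonds and that the charge separation would be quenched. It expected a strongly exothermic step, with an offset expected from the lost conjugation of the dipole and from eclipsing in the new ring.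

Now we need a convention: energies are given in electronic energy at ωB97M-V/def2-TZVP//B3LYP-D3(BJ)/def2-SVP in the gas phase, unless something else is named, and a barrier is counted from the separated molecules. For the saddle point the calculation finds a barrier of 11.1 kcal/mol in electronic energy above the separated molecules at ωB97M-V/def2-TZVP//B3LYP-D3(BJ)/def2-SVP in the gas phase. On the height of the climb, the blind forecast of 15.0 kcal/mol for the barrier in electronic energy above the separated molecules at ωB97M-V/def2-TZVP//B3LYP-D3(BJ)/def2-SVP in the gas phase was 3.9 kcal/mol too high. The product side comes with a -48.6 kcal/mol reaction energy in electronic energy between the separate, relaxed molecules of the two sides at ωB97M-V/def2-TZVP//B3LYP-D3(BJ)/def2-SVP in the gas phase. The blind forecast of -31.0 kcal/mol for the reaction energy in electronic energy between the separate, relaxed molecules of the two sides at ωB97M-V/def2-TZVP//B3LYP-D3(BJ)/def2-SVP in the gas phase was 17.6 kcal/mol too high.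

That was one way of quoting the barrier, so we walk through the kinds of energy. Zero-point energy is the vibrational energy that a molecule keeps even in its lowest vibrational state. Once we include it, we have a barrier of 12.6 kcal/mol in electronic energy with zero-point energy above the separated molecules at ωB97M-V/def2-TZVP//B3LYP-D3(BJ)/def2-SVP in the gas phase. Next on the board comes a barrier of 11.9 kcal/mol in enthalpy above the separated molecules at ωB97M-V/def2-TZVP//B3LYP-D3(BJ)/def2-SVP in the gas phase. The free energy is another matter: going from electronic energy to free energy (harmonic, 1 atm) at B3LYP-D3(BJ)/def2-SVP in the gas phase raises the barrier, counted from the separated molecules, by 14.6 kcal/mol. With the low modes treated differently we write down a barrier of 26.2 kcal/mol in free energy (low modes after Grimme, 1 atm) above the separated molecules at ωB97M-V/def2-TZVP//B3LYP-D3(BJ)/def2-SVP in the gas phase. After the change of standard state the same saddle point shows a barrier of 24.3 kcal/mol in free energy (low modes after Grimme, 1 M) above the separated molecules at ωB97M-V/def2-TZVP//B3LYP-D3(BJ)/def2-SVP in the gas phase.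

What remains is the starting point of the count. The two partners can form a complex before they react, and from there we get a barrier of 16.9 kcal/mol in electronic energy above the complex of the two partners at ωB97M-V/def2-TZVP//B3LYP-D3(BJ)/def2-SVP in the gas phase. In free energy that zero gives a barrier of 19.3 kcal/mol in free energy (low modes after Grimme, 1 atm) above the complex of the two partners at ωB97M-V/def2-TZVP//B3LYP-D3(BJ)/def2-SVP in the gas phase. At the level of the geometry, counted from the complex of the two partners the barrier in electronic energy at B3LYP-D3(BJ)/def2-SVP in the gas phase is 7.7 kcal/mol higher than counted from the separated molecules. Keep basis-set superposition in mind: with a double-zeta basis, partners that sit close use each other's basis functions, so the complex and the saddle point both come out a few kcal/mol too low relative to the separated molecules.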